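`C[Si:4](C)(C)[C:1](C1CC1)=[O:5]`

Si4-O5 and Si4-C1 are the two bonds at stake in the step `C[Si:4](C)(C)[C:1](C1CC1)=[O:5]>>C[Si:4](C)(C)[O:5][C:1]C1CC1`. The step drawn here, read from left to right, is a 1,2-shift of silicon from carbon to oxygen in an acylsilane. The reactant is a neutral acylsilane. Its carbonyl carbon C1 is double-bonded to O5 and carries two substituents: a cyclopropyl group, attached through one ring carbon, and a trimethylsilyl group, attached through Si4. Three methyl groups and C1 are the four partners of Si4, and C1 is the sole partner of O5. The product is a neutral siloxycarbene. On the product side, Si4-O5 forms as a new bond, Si4-C1 is lost, and C1-O5 drops to a single bond. O5 now bridges C1 and Si4. C1 bears no hydrogen in either molecule, and in the product it has two bonds, one to O5 and one to the ring carbon of the cyclopropyl group.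

Each reaction energy is taken between the reactant and the product, each at its lowest located minimum; electronic energies in the gas phase are used throughout; the geometries come from B3LYP-D3(BJ)/def2-SVP and stay the same at both levels. The reaction energy of this step is 25.6 kcal/mol at B3LYP/def2-SVP, 27.4 kcal/mol at B3LYP-D3(BJ)/def2-SVP; that is a shift of +1.8 kcal/mol. For this class (105 counted steps), shifts run from +0.9 kcal/mol to +2.8 kcal/mol in eight cases of ten, with a median of +1.8 kcal/mol; this step is among those counted and lies inside that span. For a further step of this class, its reaction energy at B3LYP/def2-SVP plus 1.8 kcal/mol stands for the one at B3LYP-D3(BJ)/def2-SVP; the margin is 1.0 kcal/mol, as far as that span reaches from the median; that margin is on the change of level alone. On this step 25.6 kcal/mol plus 1.8 kcal/mol gives 27.4 kcal/mol, which is the value computed at B3LYP-D3(BJ)/def2-SVP to the tenth.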